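The bonds to be made in `c1ccc([N+:7](=[CH2:9])[O-:4])cc1.NC(=O)[CH:8]=[CH2:1]>>NC(=O)[C@@H:8]1[CH2:9][N:7](c2ccccc2)[O:4][CH2:1]1` are C9-C8 and O4-C1; nothing has to be broken outright, but C9-N7 and C8-C1 each drop to a single bond. Look at the left-hand partner first. It is a nitrone: a methylene carbon, C9, is double-bonded to N7, and N7 also carries the oxygen O4 and a phenyl ring. As drawn, N7 bears a formal positive charge and O4 a formal negative one. In the product, N7 and O4 are both neutral. The right-hand partner is acrylamide, a primary amide on a two-carbon alkene: C8 carries the amide group and C1 is the open methylene end.

The three atoms C9, N7 and O4 have to span those two alkene carbons: C9 goes to C8, and O4 goes to C1. Read that way round, the carbon end of the nitrone lands on the carbon holding the amide, and the oxygen end lands on the terminal methylene. The phenyl ring stays as drawn and ends up on N7 of the product. The amide group stays on C8. The product ring as drawn has five atoms: N7, O4, C1, C8 and C9, in that order round the ring. C1 and C9 are both methylene groups of that ring, C1 attached to oxygen and C9 attached to nitrogen. C8 becomes a stereocentre, bearing hydrogen, the amide group, C9 and C1, and the product is drawn with one definite configuration there. No hydrogen moves in this step and no atom leaves: every atom of the two partners is in the product. Both new bonds form in the same step, across one saddle point. At the transition state the reacting atoms form a ring of five atoms; its shape is endo, and the amide carbonyl group is s-cis to the reacting C8-C1 double bond.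

No structure was relaxed in a solvent: each number there rests on single points at the gas-phase geometries and is set against the gas phase; energies are electronic, at B3LYP-D3(BJ)/def2-SVP, the barrier counted from the complex of the two partners; 0.5 kcal/mol or less counts as about the same. The calculation gives this step a barrier of 7.5 kcal/mol in the gas phase. With the conductor-like model, acetonitrile raises the barrier by 0.9 kcal/mol; toluene raises it by 0.4 kcal/mol: the second counts as about the same as in the gas phase. With SMD, acetonitrile raises the barrier by 0.5 kcal/mol; toluene raises it by 0.4 kcal/mol: both count as about the same as in the gas phase. The conductor-like model and SMD lie within 0.5 kcal/mol of each other in the barrier, for each solvent. The charges are IAO charges. The labelled atoms are C9, N7 and O4 of the nitrone and C8 and C1 of the alkene; at them C9-C8 and O4-C1 form, and C9-N7 and C8-C1 each drop to a single bond. At the transition state the labelled atoms bear 0.26 e less charge, signs aside, than at the reactant end of the path. Of every 100 steps computed alike whose labelled atoms bear over 0.10 e less charge, signs aside, at the transition state, acetonitrile in the conductor-like model lowers the barrier in 31, leaves it about the same in 35 and raises it in 34: this step is one of the 34 with the higher barrier; in SMD acetonitrile leaves this step's barrier about the same.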